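How high is the saddle point of the step we have on the board today? Let us write the reaction out in full before we talk about it: `[CH:8]1N([C@@H]1C(O)=O)C([C@@H]1CN(CCC1)C(=O)CNC(OC(C)(C)C)=O)=O.N#C[CH:7]=[CH2:1]>>C1CC[C@H](C(N2[C@@H:8]([C@H]2C(=O)O)[CH2:1][CH:7]C#N)=O)CN1C(CNC(=O)OC(C)(C)C)=O`

In kind, the step is an attack of a carbon radical on an alkene bearing an acceptor group.

We begin by reading the drawing. The substrate holds a three-membered ring made of one nitrogen and two carbons. The ring nitrogen carries an amide carbonyl. One ring carbon bears the carboxylic acid group; the other, C8, bears one hydrogen and the unpaired electron. In the acrylonitrile, C1 is the methylene end and C7 bears the cyano group. Now the bookkeeping: C8-C1 forms, nothing breaks, and C1-C7 falls to a single bond. In the product, the unpaired electron sits on C7, beside the cyano group.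

That leaves us two questions about geometry. How far apart do C8 and C1 stand at the transition state? And does C1-C7 there look like the alkene or like the single bond? The transition state has C8-C1 at 2.34 Å at the saddle point and a C1-C7 distance of 1.35 Å at the saddle point. Next to these we write a C1-C7 distance of 1.33 Å at the path's reactant end and a C1-C7 distance of 1.49 Å at the end of the path. For the new bond, we add a C8-C1 distance of 1.52 Å at the product end.

Now we can turn to the energies. For all of them, numbers mean gas-phase free energy (Grimme's treatment of low modes, 298 K, 1 atm), counted from the partners' complex. Behind both energies and geometries stands the neural network potential OrbMol v2. Our opening question has its answer here: this step has a 5.6 kcal/mol barrier. And the step as a whole carries a reaction energy of -30.6 kcal/mol from the first minimum to the last. The start is one located arrangement of the partners, in one conformer, which need not be the lowest. The potential imitates ωB97M-V with def2-TZVPD.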